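`CC(C)(C)[N+:1]([B-:6](Cl)(Cl)[CH2:3][CH:2]=[CH2:9])=[CH2:7]`

What happens to the barrier of this step when the tert-butyl group on N1 gives way to a cyanomethyl group? The tert-butyl member is drawn as `CC(C)(C)[N+:1]([B-:6](Cl)(Cl)[CH2:3][CH:2]=[CH2:9])=[CH2:7]>>CC(C)(C)[N:1]([B:6](Cl)Cl)[CH2:7][CH2:9][CH:2]=[CH2:3]`, and the cyanomethyl member as `N#CC[N+:1]([B-:6](Cl)(Cl)[CH2:3][CH:2]=[CH2:9])=[CH2:7]>>N#CC[N:1]([B:6](Cl)Cl)[CH2:7][CH2:9][CH:2]=[CH2:3]`. Read the drawing atom by atom. B6 carries two chlorine atoms and an allyl chain running C3, C2, C9, and N1 is joined to B6 and, by a double bond, to the methylene carbon C7. C9-C7 forms and C3-B6 breaks, while C2-C3 rises to a double bond and C9-C2 drops to a single bond. N1-C7 drops to a single bond as well. The drawn reactant carries a formal plus on N1 and a formal minus on B6, and the drawn product carries neither.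

The varied group stands on N1. N1 is an end of neither C9-C7 nor C3-B6, yet it is bonded to both C7 and B6, so the group sits next to the atoms that gain and lose a bond. Does the change reach the barrier at all? Does it reach both bonds, or one?

The size of the effect has to be known, and a size needs a footing: here the level is ωB97M-V/def2-TZVP//B3LYP-D3(BJ)/def2-SVP in the gas phase, energies are told in electronic energy and a barrier is measured from the reactant at its lowest located minimum, save where something else is named. The members are compared by their boat transition states, and the chair ones are left out. How far apart do the two members stand? From the tert-butyl member to the cyanomethyl member the barrier in electronic energy above the reactant at its lowest located minimum at ωB97M-V/def2-TZVP//B3LYP-D3(BJ)/def2-SVP in the gas phase goes down by 4.7 kcal/mol, from 21.1 kcal/mol to 16.4 kcal/mol. What does the level used for the geometries give for the same pair? The barrier in electronic energy above the reactant at its lowest located minimum at B3LYP-D3(BJ)/def2-SVP in the gas phase for the cyanomethyl member, 12.5 kcal/mol, is lower than that for the tert-butyl member, 16.1 kcal/mol.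

The next questions concern how far each bond has come and what charge sits on each atom, and for those the bond orders are of Wiberg's kind, in the IAO basis and the charges are IAO charges, at B3LYP-D3(BJ)/def2-SVP. Start with the bond that leaves B6: what length has C3-B6 in each member? C3-B6 at the transition state of the cyanomethyl member, 1.87 Å, is shorter than that bond at the transition state of the tert-butyl member, 1.98 Å. Then the forming bond, and the optimised structures have 2.05 Å for C9-C7 and 1.98 Å for C3-B6 at the transition state of the tert-butyl member, beside 2.05 Å for C9-C7 and 1.87 Å for C3-B6 at the transition state of the cyanomethyl member. What of the charges on the reacting atoms? The two members are about the same in the C9-C7 distance, the charge on C9, the charge on C3, the charge on B6 and the charge on C7, all at the transition state.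

Which bond has come further within the cyanomethyl member? At the transition state of the cyanomethyl member, C9-C7 is further along than C3-B6. Where do the saddle points stand on the path? The transition state is central in both members. And where does each step end? The reaction energy in electronic energy between the reactant and the product, each at its lowest located minimum at ωB97M-V/def2-TZVP//B3LYP-D3(BJ)/def2-SVP in the gas phase for the tert-butyl member, -18.3 kcal/mol, is higher than that for the cyanomethyl member, -23.3 kcal/mol.

Which distance at the transition state goes with the barrier in this pair?

In this pair the lower barrier in electronic energy above the reactant at its lowest located minimum at ωB97M-V/def2-TZVP//B3LYP-D3(BJ)/def2-SVP in the gas phase goes with the shorter C3-B6 distance at the transition state.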